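`COC(=O)[C:9]1=[CH:4][CH:2]=[CH:8][CH2:7][S:1]1`

Student: If the methoxycarbonyl group on C9 of this sulfur ring is swapped for a 4-methoxyphenyl group, what happens to the ring opening?

Tutor: That swap on C9 is the single change, and nothing else differs between the two molecules. The methoxycarbonyl member is `COC(=O)[C:9]1=[CH:4][CH:2]=[CH:8][CH2:7][S:1]1`, and the 4-methoxyphenyl member is `COc1ccc([C:9]2=[CH:4][CH:2]=[CH:8][CH2:7][S:1]2)cc1`. Each molecule is a six-membered ring holding one sulfur atom. Now follow the atoms through the reaction as drawn for the methoxycarbonyl member: `COC(=O)[C:9]1=[CH:4][CH:2]=[CH:8][CH2:7][S:1]1>>COC(=O)[C:9](/[CH:4]=[CH:2]\[CH:8]=[CH2:7])=[S:1]`. S1-C7 breaks, S1-C9 rises to a double bond, C4-C9 drops to a single bond, C2-C4 rises to a double bond, C8-C2 drops to a single bond and C7-C8 rises to a double bond. The ring has become an open chain, with a methylene end at C7 and a carbon-sulfur double bond at the other end. The varied group therefore stands one atom away from the breaking bond, on the carbon that takes up the new double bond to S1.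

What does the swap do to the barrier? For the energies, what follows is electronic energy at ωB97M-V/def2-TZVP on geometries from B3LYP-D3(BJ)/def2-SVP in the gas phase wherever nothing else is named, with each barrier counted from the reactant at its lowest located minimum. On these structures the calculation finds that from the methoxycarbonyl member to the 4-methoxyphenyl member the barrier in electronic energy above the reactant at its lowest located minimum at ωB97M-V/def2-TZVP//B3LYP-D3(BJ)/def2-SVP in the gas phase goes down by 2.6 kcal/mol, from 35.8 kcal/mol to 33.2 kcal/mol. The method that supplied the geometries has its own pair of numbers, and there the barrier in electronic energy above the reactant at its lowest located minimum at B3LYP-D3(BJ)/def2-SVP in the gas phase for the 4-methoxyphenyl member, 25.8 kcal/mol, is lower than that for the methoxycarbonyl member, 28.5 kcal/mol.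

Now look at each transition state in turn. For what comes next, charges are IAO charges and bond orders are Wiberg bond orders in the IAO basis, at B3LYP-D3(BJ)/def2-SVP. Begin with the one bond that breaks, S1-C7. How far has it come in each member, and what charge sits on its carbon end, C7? In the optimised structures, the two members are about the same in the share of its change in bond order that S1-C7 has made and the charge on C7, all at the transition state. Along the path, the transition state is late in both members.

Where does each step end? Here the computed result is that the reaction energy in electronic energy between the reactant and the product, each at its lowest located minimum at ωB97M-V/def2-TZVP//B3LYP-D3(BJ)/def2-SVP in the gas phase for the methoxycarbonyl member, 25.3 kcal/mol, is higher than that for the 4-methoxyphenyl member, 19.0 kcal/mol.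

That leaves S1, the atom bonded to C9 and losing C7. What charge does it carry at each saddle point? In the calculation, the charge on S1 at the transition state of the methoxycarbonyl member, -0.01 e, is more positive than that at the transition state of the 4-methoxyphenyl member, -0.09 e.

Which way does the charge on S1 go with the barrier in this pair?

In this pair the lower barrier in electronic energy above the reactant at its lowest located minimum at ωB97M-V/def2-TZVP//B3LYP-D3(BJ)/def2-SVP in the gas phase goes with the more negative charge on S1 at the transition state.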